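At the reactant end of the path every bond stands as drawn on the left of this scheme: `Br[C:8]#[N+:1][O-:3].CC[C:5](C(C)(C)C)=[O:4]>>CC[C@@:5]1(C(C)(C)C)[O:3][N:1]=[C:8](Br)[O:4]1`.

As drawn, from left to right, this step is a 1,3-dipolar cycloaddition of a nitrile oxide to a carbonyl group.

On the left are two molecules. In `Br[C:8]#[N+:1][O-:3]` a bromine atom sits on C8, C8 is triply bonded to N1, and N1 is singly bonded to O3. In `CC[C:5](C(C)(C)C)=[O:4]` C5 is doubly bonded to O4 and bears an ethyl group and a tert-butyl group. At this end O3 has N1 as its only neighbour, and O4 has C5 as its only neighbour.

On the right stands `CC[C@@:5]1(C(C)(C)C)[O:3][N:1]=[C:8](Br)[O:4]1`. Its ring has five atoms: C5, O3, N1, C8 and O4. In it C5 is bonded to both O3 and O4, N1 is bonded to O3 and doubly to C8, and C8 is bonded to O4 and to the bromine. Two bonds form to close this ring: C8-O4 joins the carbon that carries the bromine to the oxygen of the ketone, and O3-C5 joins the oxygen on N1 to the carbon of the ketone. O4-C5 drops to a single bond, and C8-N1 is drawn triple on the left and double on the right. The bromine stays on C8, the ethyl and tert-butyl groups stay on C5, and no atom is lost.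

From here on the path carries energies and bond orders. Unless the sentence names something else, read every energy as electronic energy at B3LYP-D3(BJ)/def2-SVP in the gas phase and every barrier as measured from the complex of the two partners. The charges are IAO charges and the bond orders are of Wiberg's kind, in the IAO basis. The atoms to look at are C8 and O4, and O3 and C5, the two pairs that the new bonds join. Once 26% of the stretch of the path in which the bonds change lies behind, the electronic energy at B3LYP-D3(BJ)/def2-SVP in the gas phase has come to 15.3 kcal/mol above the complex of the two partners; C8-O4 measures 2.07 Å (bond order 0.19), O3-C5 measures 2.30 Å (0.17).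

Where does the transition state lie? 36% of the stretch of the path in which the bonds change lies before the transition state.

How far have the two forming bonds changed there? At the transition state the two forming bonds stand, on average, at 28% of their change in bond order; under 40% counts as early and over 60% as late, so it is early; the per cent of the stretch measures something else, the place on the way.

How high does the transition state stand? The climb to it comes out as a 16.3 kcal/mol barrier above the complex of the two partners, in electronic energy at B3LYP-D3(BJ)/def2-SVP in the gas phase, with a 16.9 kcal/mol barrier above the complex of the two partners, in electronic energy at ωB97M-V/def2-TZVP//B3LYP-D3(BJ)/def2-SVP in the gas phase beside it. Along the path the bonds change in one stage.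

Look again at C8 with O4 and at O3 with C5. Once 98% of the stretch of the path in which the bonds change lies behind, the electronic energy at B3LYP-D3(BJ)/def2-SVP in the gas phase has come to 21.9 kcal/mol below the complex of the two partners; C8-O4 measures 1.37 Å (bond order 1.03), O3-C5 measures 1.59 Å (0.83). The point at 98% of that stretch is not the path's end: its energy stands 7.2 kcal/mol above the minimum at the product end of the path. The calculation gives a -29.1 kcal/mol reaction energy between the minima at the two ends of the path, in electronic energy at B3LYP-D3(BJ)/def2-SVP in the gas phase. On the same geometries the more reliable ωB97M-V/def2-TZVP gives this step a reaction energy of -39.2 kcal/mol.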